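Start with what hangs on the reacting atoms in `C[C:4]#[N+:7][O-:2].COC(=O)[C:5]#[C:3]C(F)(F)F>>COC(=O)[c:5]1[o:2][n:7][c:4](C)[c:3]1C(F)(F)F`: a methyl group on C4, an ester group on C5 and a trifluoromethyl group on C3. As drawn, from left to right, this step is a 1,3-dipolar cycloaddition of a nitrile oxide to an alkyne.

The nitrile oxide `C[C:4]#[N+:7][O-:2]` brings a chain of three reacting atoms: C4 is triple-bonded to N7, and N7 is single-bonded to O2. N7 carries a formal plus charge and O2 a formal minus charge. The methyl group on C4 is the only substituent on this chain, and O2 stands at the open end.

The alkyne `COC(=O)[C:5]#[C:3]C(F)(F)F` brings two reacting atoms, C5 and C3, joined by a triple bond. Neither alkyne carbon bears a hydrogen. Each carries one substituent: the methyl ester on C5, attached through its carbonyl carbon, and on C3 the trifluoromethyl group with its three fluorines.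

Two bonds form, and they join the ends of the chain to the ends of the alkyne. C4-C3 is a new carbon-carbon bond, between the carbon with the methyl group and the carbon with the trifluoromethyl group. O2-C5 is a new carbon-oxygen bond, between the oxygen and the carbon with the ester group. In the same step, C4-N7 drops from a triple bond to a double bond, and C3-C5 drops from a triple bond to a double bond. N7-O2 is drawn as a single bond on both sides of the arrow.

The product `COC(=O)c1onc(C)c1C(F)(F)F` is neutral, with both formal charges gone. What is new in it is a five-membered isoxazole ring of one oxygen, one nitrogen and three carbons, and each of the three carbons keeps its substituent.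

Counted from the separated molecules: electronic energies, gas phase, geometries from B3LYP-D3(BJ)/def2-SVP throughout. This step's barrier is 10.6 kcal/mol at B3LYP/def2-SVP and 4.1 kcal/mol at B3LYP-D3(BJ)/def2-SVP: it moves by -6.5 kcal/mol. That move has a median of -6.8 kcal/mol in its class (111 steps computed alike) and runs from -8.5 kcal/mol to -5.2 kcal/mol in eight of ten: this step lies inside that span. For a next step of this class computed alike: add the class's median to the barrier at B3LYP/def2-SVP and allow for 1.7 kcal/mol: in eight of ten or more of these steps the sum lay that near the barrier at B3LYP-D3(BJ)/def2-SVP. For this step too the sum came within the allowance: 3.8 kcal/mol, 0.3 kcal/mol from its barrier at B3LYP-D3(BJ)/def2-SVP; without the median added the miss is 6.5 kcal/mol; this step is one of the 111 steps counted.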